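In `C/[N:9]=[CH:7]/[O:1][c:3]1ccc(-c2ccccc2Cl)cn1` the oxygen O1 sits on C3, a carbon of the pyridine ring. The ring nitrogen stands directly beside C3, and the other ring neighbour of C3 is a carbon with one hydrogen. Across the ring from C3 stands a phenyl group with a chlorine beside the link between the two rings. O1 is also bonded to C7, which carries one hydrogen and a double bond to N9, and N9 carries a methyl group.

The step as drawn is `C/[N:9]=[CH:7]/[O:1][c:3]1ccc(-c2ccccc2Cl)cn1>>C[N:9]([CH:7]=[O:1])[c:3]1ccc(-c2ccccc2Cl)cn1`.

The step drawn here, read from left to right, is a Chapman rearrangement.

What has to change between the two sides? C3-N9 forms and C3-O1 breaks. O1-C7 rises to a double bond, and C7-N9 drops to a single bond. In the product, N9 carries the methyl group, the pyridine ring at C3, and C7 with its oxygen, so the oxygen has left the ring carbon and the nitrogen has taken its place.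

Where do the structures of this path come from? The saddle point and the minima on both sides were optimised at B3LYP-D3(BJ)/def2-SVP in gas phase, and every other level is a single point on those geometries.

Three questions stay open. How high is the saddle point at each level? Where does the product stand at each level? And how far does each barrier stand from the one at the geometry's own level?

The height comes first. Unless something else is named, barriers are counted from the reactant at its lowest located minimum and given in electronic energy, in the gas phase, at B3LYP-D3(BJ)/def2-SVP. On that footing the step has a 39.4 kcal/mol barrier at B3LYP-D3(BJ)/def2-SVP in the gas phase, in electronic energy, above the reactant at its lowest located minimum.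

With the functional kept and another basis set in its place, the same structures give a 39.6 kcal/mol barrier at B3LYP-D3(BJ)/6-31G(d)//B3LYP-D3(BJ)/def2-SVP in the gas phase, in electronic energy, above the reactant at its lowest located minimum. A different functional with a different basis set brings a 42.1 kcal/mol barrier at M06-2X/def2-TZVP//B3LYP-D3(BJ)/def2-SVP in the gas phase, in electronic energy, above the reactant at its lowest located minimum. The remaining level, again with a functional and a basis set of its own, gives a 39.2 kcal/mol barrier at ωB97X-D/6-311+G(d,p)//B3LYP-D3(BJ)/def2-SVP in the gas phase, in electronic energy, above the reactant at its lowest located minimum.

That settles the saddle point, and the product is next. The geometry's own level assigns the step a reaction energy of -24.2 kcal/mol at B3LYP-D3(BJ)/def2-SVP in the gas phase, in electronic energy, between the reactant and the product, each at its lowest located minimum. Next comes a reaction energy of -22.4 kcal/mol at B3LYP-D3(BJ)/6-31G(d)//B3LYP-D3(BJ)/def2-SVP in the gas phase, in electronic energy, between the reactant and the product, each at its lowest located minimum. The two remaining levels give a reaction energy of -21.8 kcal/mol at M06-2X/def2-TZVP//B3LYP-D3(BJ)/def2-SVP in the gas phase, in electronic energy, between the reactant and the product, each at its lowest located minimum, and then a reaction energy of -24.5 kcal/mol at ωB97X-D/6-311+G(d,p)//B3LYP-D3(BJ)/def2-SVP in the gas phase, in electronic energy, between the reactant and the product, each at its lowest located minimum.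

What remains is the distance of each barrier from the reference, taken in the same order of levels. For the level that keeps the functional, with B3LYP-D3(BJ)/def2-SVP as the reference, B3LYP-D3(BJ)/6-31G(d)//B3LYP-D3(BJ)/def2-SVP moves the barrier, counted from the reactant at its lowest located minimum, by no more than 0.2 kcal/mol, in electronic energy in the gas phase: the two values count as about the same. For the next level, with B3LYP-D3(BJ)/def2-SVP as the reference, M06-2X/def2-TZVP//B3LYP-D3(BJ)/def2-SVP gives a barrier, counted from the reactant at its lowest located minimum, that is 2.7 kcal/mol higher, in electronic energy in the gas phase. For the remaining level, with B3LYP-D3(BJ)/def2-SVP as the reference, ωB97X-D/6-311+G(d,p)//B3LYP-D3(BJ)/def2-SVP moves the barrier, counted from the reactant at its lowest located minimum, by no more than 0.2 kcal/mol, in electronic energy in the gas phase: the two values count as about the same.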